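Let us look at what sits on the reacting atoms as drawn: `O=C1CC[N+:7](=[CH2:1])[N-:6]1.Fc1c(F)c(F)c(C[C:8]#[CH:3])c(F)c1F>>O=C1CC[N:7]2[CH2:1][CH:3]=[C:8](Cc3c(F)c(F)c(F)c(F)c3F)[N:6]12`. C1 is a bare methylene end, joined by a double bond to the positively charged ring nitrogen N7. The negatively charged N6 stands right next to the ring carbonyl. On the other partner, C3 is the terminal alkyne carbon and C8 carries the pentafluorobenzyl group.

The step drawn here, read from left to right, is a 1,3-dipolar cycloaddition of an azomethine imine to an alkyne.

Two bonds form, C1-C3 and N6-C8. C1-N7 drops to a single bond, and C3-C8 stands as a double bond in the product.

From these structures one would expect the carbonyl next to N6 to spread out its negative charge. That should make the dipole less reactive. The forecaster reasoned that the pentafluorobenzyl group is a spectator insulated by a saturated carbon. The forecaster judged its weak electron withdrawal to be cancelled by its size near C8. It concluded that the barrier would be that of an unactivated azomethine imine adding to a simple alkyne.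

For the reaction energy the forecaster reasoned that two strong sigma bonds replace an alkyne pi bond and the delocalised pi system of the dipole. It expected a strongly downhill step with help from conjugation of the new double bond to the amide nitrogen. It thought the lost stabilisation of the dipole and some cost in the fused bicycle would temper this somewhat.

Now we go to the saddle point itself. The level is ωB97M-V/def2-TZVP//B3LYP-D3(BJ)/def2-SVP in the gas phase, the energies are given in electronic energy and a barrier is counted from the separated molecules, unless something else is named. For this saddle point the calculation finds a barrier of 6.2 kcal/mol at ωB97M-V/def2-TZVP//B3LYP-D3(BJ)/def2-SVP in the gas phase, in electronic energy, above the separated molecules. The blind forecast of 17.0 kcal/mol for the barrier in electronic energy above the separated molecules at ωB97M-V/def2-TZVP//B3LYP-D3(BJ)/def2-SVP in the gas phase proved 10.8 kcal/mol too high.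

Let us climb the ladder of energies, one kind at a time. Next on the board comes a barrier of 7.5 kcal/mol at ωB97M-V/def2-TZVP//B3LYP-D3(BJ)/def2-SVP in the gas phase, in electronic energy with zero-point energy, above the separated molecules. Then we write a barrier of 6.9 kcal/mol at ωB97M-V/def2-TZVP//B3LYP-D3(BJ)/def2-SVP in the gas phase, in enthalpy, above the separated molecules. One rung on stands a barrier of 22.0 kcal/mol at ωB97M-V/def2-TZVP//B3LYP-D3(BJ)/def2-SVP in the gas phase, in free energy (harmonic, 1 atm), above the separated molecules, and beside it we put a barrier of 22.3 kcal/mol at ωB97M-V/def2-TZVP//B3LYP-D3(BJ)/def2-SVP in the gas phase, in free energy (low modes after Grimme, 1 atm), above the separated molecules.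

The standard state of a free energy for dissolved molecules refers each species to unit molar concentration, in place of a gas at unit atmospheric pressure. On that footing we write a barrier of 20.1 kcal/mol at ωB97M-V/def2-TZVP//B3LYP-D3(BJ)/def2-SVP in the gas phase, in free energy (harmonic, 1 M), above the separated molecules. Its companion is a barrier of 20.4 kcal/mol at ωB97M-V/def2-TZVP//B3LYP-D3(BJ)/def2-SVP in the gas phase, in free energy (low modes after Grimme, 1 M), above the separated molecules.

Where do we start the count? The two partners can also rest as a complex at the reactant end of the path, and from that minimum the calculation gives a barrier of 17.1 kcal/mol at ωB97M-V/def2-TZVP//B3LYP-D3(BJ)/def2-SVP in the gas phase, in electronic energy, above the complex of the two partners. The same zero carries a barrier of 18.5 kcal/mol at ωB97M-V/def2-TZVP//B3LYP-D3(BJ)/def2-SVP in the gas phase, in free energy (low modes after Grimme, 1 M), above the complex of the two partners. Counted from the complex of the two partners the barrier in electronic energy at B3LYP-D3(BJ)/def2-SVP in the gas phase is 14.5 kcal/mol higher than counted from the separated molecules. Keep basis-set superposition in mind: with a double-zeta basis, partners that sit close use each other's basis functions, so the complex and the saddle point both come out a few kcal/mol too low relative to the separated molecules.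

We ask, at the end, where the step leads. The path closes with a reaction energy of -50.4 kcal/mol at ωB97M-V/def2-TZVP//B3LYP-D3(BJ)/def2-SVP in the gas phase, in electronic energy, between the minima at the two ends of the path. Beside it stands a reaction energy of -49.4 kcal/mol at B3LYP-D3(BJ)/def2-SVP in the gas phase, in electronic energy, between the minima at the two ends of the path. Then comes a reaction energy of -61.6 kcal/mol at ωB97M-V/def2-TZVP//B3LYP-D3(BJ)/def2-SVP in the gas phase, in electronic energy, between the separate, relaxed molecules of the two sides. The blind forecast of -52.0 kcal/mol for the reaction energy in electronic energy between the separate, relaxed molecules of the two sides at ωB97M-V/def2-TZVP//B3LYP-D3(BJ)/def2-SVP in the gas phase proved 9.6 kcal/mol too high.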